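Reading this as a working chemist, I start with what the forecaster had on the desk: the drawn structures, the bonds that change, and the questions of how high the barrier is and what the transition state looks like. It could follow the atoms and the double bonds from one side of the drawing to the other. It had no energy, no length and no other number from the calculation.

The step as drawn is `C[C:4](=O)[O:3]/[CH:6]=[CH:8]\[CH:5]=[N:9]\CC#N>>C[C:4](=O)[N:9](CC#N)/[CH:5]=[CH:8]\[CH:6]=[O:3]`. The step drawn here, read from left to right, is a 1,5-shift of an acyl group from oxygen to nitrogen.

Start at the left. The acetyl carbon C4 is bonded to oxygen O3, and O3 is bonded to C6 at one end of a chain of three carbons, C6, C8 and C5. C6 is double bonded to C8. C5, at the other end, is double bonded to nitrogen N9, and N9 carries the cyanomethyl group. On the right, the acetyl group is on N9 and the chain ends in an aldehyde at C6. So N9-C4 forms and O3-C4 breaks. The chain answers in the same step: C5-C8 rises to a double bond, C6-O3 rises to a double bond, N9-C5 drops to a single bond and C8-C6 drops to a single bond. The cyanomethyl group stays on N9 throughout, and the methyl group stays on C4.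

The forecaster pictured C4 turning tetrahedral as N9 comes on and O3 goes off. It reasoned that the acetyl carbonyl would take up electron density from the nitrogen lone pair while the departing oxygen would build a carbonyl of its own. It concluded that the electrons would reorganise in a coordinated way, with no need for a highly polarized arrangement. It judged the imine nitrogen a moderate nucleophile at best. It thought the cyanomethyl group would pull electron density off that nitrogen and push the barrier up. From there the forecaster guessed a figure for the barrier. For the geometry it expected both partial bonds to be stretched beyond normal single bonds. It guessed one length for N9-C4 and another for O3-C4. It judged the transition state to be central.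

Now to the calculation, and the climb comes first. Unless something else is named, an energy here is an electronic energy at ωB97M-V/def2-TZVP on geometries from B3LYP-D3(BJ)/def2-SVP in the gas phase, and a barrier is counted from the reactant at its lowest located minimum. The calculation gives a barrier of 16.6 kcal/mol in electronic energy above the reactant at its lowest located minimum at ωB97M-V/def2-TZVP//B3LYP-D3(BJ)/def2-SVP in the gas phase. The blind forecast of 28.0 kcal/mol for the barrier in electronic energy above the reactant at its lowest located minimum at ωB97M-V/def2-TZVP//B3LYP-D3(BJ)/def2-SVP in the gas phase was 11.4 kcal/mol too high. For the overall balance of the step there is a -1.9 kcal/mol reaction energy in electronic energy between the separate, relaxed molecules of the two sides at ωB97M-V/def2-TZVP//B3LYP-D3(BJ)/def2-SVP in the gas phase.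

Next comes the saddle point itself, which has a single imaginary frequency of 341i cm-1. N9-C4 makes up 67% of the stretching of the two forming and breaking bonds in the imaginary mode, and O3-C4 makes up 33% of the stretching of the two forming and breaking bonds in the imaginary mode.

Then the two bonds at C4, one at a time. The new bond ends up as N9-C4 at 1.43 Å at the product end of the path. The optimised structure has N9-C4 at 1.84 Å at the transition state. The forecast of 1.65 Å for N9-C4 was 0.19 Å too short. The old bond starts out as O3-C4 at 1.39 Å at the reactant end of the path. Then comes O3-C4 at 1.61 Å at the transition state. The forecast of 1.85 Å for O3-C4 was 0.24 Å too long.

Bond orders are the next thing to read. The bond orders are of Wiberg's kind, in the IAO basis and the charges are IAO charges, at B3LYP-D3(BJ)/def2-SVP. The chain carries a C5-C8 bond order of 1.28 at the transition state, next to a C6-O3 bond order of 1.32. Its remaining two bonds show an N9-C5 bond order of 1.59 and a C8-C6 bond order of 1.49.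

The charges around the moving acetyl group come next. N9 starts with a charge of -0.28 e on N9 at the reactant end of the path and goes on to a charge of -0.20 e on N9 at the transition state. O3 moves from a charge of -0.32 e on O3 at the reactant end of the path to a charge of -0.35 e on O3 at the transition state. C4 has a charge of 0.54 e on C4 at the reactant end of the path, then a charge of 0.51 e on C4 at the transition state.

That leaves the question of how far the two bonds at the acetyl carbon have come. They carry an N9-C4 bond order of 0.47 and an O3-C4 bond order of 0.61. N9-C4 stands at 44% of its change in bond order, and O3-C4 stands at 36% of its change in bond order. The two forming and breaking bonds have made 40% of their change in bond order on average. The blind forecast that the transition state would be central holds: this is a central transition state.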